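The 4-(trifluoromethyl)phenyl member is drawn as `C[C:7]([CH3:3])=[CH:8]/[CH:1]=[N:2]/c1ccc(C(F)(F)F)cc1>>C[C:7](=[CH2:3])/[CH:8]=[CH:1]\[NH:2]c1ccc(C(F)(F)F)cc1`, and the 4-methoxyphenyl member as `COc1ccc(/[N:2]=[CH:1]/[CH:8]=[C:7](C)[CH3:3])cc1>>COc1ccc([NH:2]/[CH:1]=[CH:8]\[C:7](C)=[CH2:3])cc1`.

The pair shown is made of two reactions of a single class: each time, from left to right as drawn, a [1,5] sigmatropic shift of hydrogen from a methyl group, cis to the imine carbon and facing the lone pair of nitrogen, to the nitrogen of a 1-azadiene, giving a dienamine.

The single change between the two structures is one group on the aryl ring: the 4-(trifluoromethyl)phenyl member carries a trifluoromethyl group where the 4-methoxyphenyl member carries a methoxy group. The rest of the drawing is common to both, so one account serves. On the left-hand side stands the imine: N2 bears the aryl ring and C1 bears one hydrogen. C8 links C1 to C7, and C7 carries two methyl groups, one of which is the carbon C3 that bears H3. On the right-hand side stands the dienamine, with the former H3 on N2 and C3 as a methylene end on C7. Between the two sides, H3-N2 forms and H3-C3 breaks. C3-C7 rises to a double bond, and C8-C1 rises to a double bond. C7-C8 drops to a single bond, and C1-N2 drops to a single bond. The changed group stands in the same place on both sides, at the para position of the ring on N2. N2 is an atom whose bonds change, and the ring carbon bonded to it stands next to that atom. The group is further off, on the ring carbon across from that one, three ring bonds away.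

What is compared throughout is the electronic reaction energy at B3LYP-D3(BJ)/def2-SVP; reaction energies are ranked with their signs, the more negative being the lower, and not ranked at 1.0 kcal/mol or less apart; a reaction energy is, for both members, the difference between the reactant and the product, each at its lowest located minimum, left-hand side subtracted from right-hand side; the structures of reactants and products were optimised once, in the gas phase, and both media use them.

The 4-(trifluoromethyl)phenyl member's reaction energy in the gas phase amounts to 1.2 kcal/mol, the 4-methoxyphenyl member's to 2.7 kcal/mol: the 4-(trifluoromethyl)phenyl member is lower in reaction energy by 1.5 kcal/mol.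

For the reaction energy in a conductor-like polarizable continuum model of acetonitrile the calculation returns 0.0 kcal/mol for the 4-(trifluoromethyl)phenyl member and 2.0 kcal/mol for the 4-methoxyphenyl member, so that the 4-(trifluoromethyl)phenyl member lies 2.0 kcal/mol lower.

Run the 4-methoxyphenyl member's reaction forwards and the 4-(trifluoromethyl)phenyl member's backwards, on paper: the energy of that exchange is the 4-methoxyphenyl member's reaction energy less the 4-(trifluoromethyl)phenyl member's.

On going from the gas phase to the conductor-like model of acetonitrile the reaction energy of the 4-(trifluoromethyl)phenyl member shifts by -1.2 kcal/mol, the one of the 4-methoxyphenyl member by -0.7 kcal/mol; the difference between the two changes by 0.5 kcal/mol, from +1.5 kcal/mol to +2.0 kcal/mol.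

The count for this class covers 146 pairs built from 120 reactions: by size, reaction energies shift by 0.7 kcal/mol in the median and differences change by 0.9 kcal/mol; eight in ten differences change by no more than 1.9 kcal/mol; 95 pairs can be ranked in the gas phase, and in the conductor-like model of acetonitrile the ranking is unchanged in 87, reversed in none and lost, as too close, in 8; the pairs counted for the class include this pair.

If a further pair from the class is to be judged, carry the difference in the gas phase over unchanged; eight times out of ten the difference in the conductor-like model of acetonitrile lies within 1.9 kcal/mol of that; in 87 of the 95 ranked pairs the lower member stays the same; in this class one reaction energy alone shifts no more than a difference changes: 0.7 kcal/mol against 0.9 kcal/mol in the median; whether the continuum model is right in itself, these counts do not say.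

For this pair the rule is off by 0.5 kcal/mol, a miss within the 1.9 kcal/mol that covers eight pairs in ten; the ranking is the same both times: the 4-(trifluoromethyl)phenyl member lies lower in the gas phase and in the conductor-like model of acetonitrile.

How often such an estimate holds was counted on some computed cases of the class; for further cases it may hold less often.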